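In `c1ccc(O[C:1]([CH:4]=[C:3]=[O:7])=[O:2])cc1.CO[C:8]#[CH:6]>>CO[c:8]1[o:2][c:1](Oc2ccccc2)[cH:4][c:3](=[O:7])[cH:6]1`, the bonds to be made are O2-C8 and C3-C6, and every other change is one of bond order between atoms already bonded to each other. The step drawn here, read from left to right, is a [4+2] cycloaddition of an alpha-oxoketene with an alkyne to a 4H-pyran-4-one.

The ketene `[O:7]=[C:3]=[CH:4][C:1](=[O:2])Oc1ccccc1` is also a phenyl ester. Its carbon C1 carries the carbonyl oxygen O2, a phenoxy group and C4. C4 bears one hydrogen and is double-bonded to C3, and C3 bears no hydrogen and is double-bonded to O7. The four atoms O2, C1, C4 and C3 make an open chain, and its two ends, O2 and C3, are the atoms that take up the alkyne. The alkyne `[CH:6]#[C:8]OC` is terminal: C8 bears a methoxy group, C6 bears one hydrogen, and a triple bond joins the two. The alkyne therefore spans the chain with C8 at the O2 end and C6 at the C3 end.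

As O2-C8 and C3-C6 form, O2-C1 drops to a single bond, C1-C4 rises to a double bond and C4-C3 drops to a single bond. C8-C6, a triple bond in the alkyne, becomes a double bond. New in `CO[c:8]1[cH:6][c:3](=[O:7])[cH:4][c:1](Oc2ccccc2)[o:2]1` is a six-membered ring of O2, C1, C4, C3, C6 and C8, with oxygen as its one heteroatom. In this ring C1 bears the phenoxy group, C8 the methoxy group and C3 the exocyclic carbonyl oxygen O7, while C4 and C6 each bear a hydrogen.

Barriers from the separated molecules, in electronic energy, in the gas phase, on geometries optimised at B3LYP-D3(BJ)/def2-SVP. This step's barrier reads 10.2 kcal/mol at M06-2X/def2-TZVP and 9.6 kcal/mol at ωB97M-V/def2-TZVP, a move by -0.6 kcal/mol. Eight of ten of the 47 steps of its class computed alike show a move between -1.6 kcal/mol and -0.2 kcal/mol, with a median of -0.8 kcal/mol: this step lies inside that span. The barrier at M06-2X/def2-TZVP with the class's median added came within 0.8 kcal/mol of the barrier at ωB97M-V/def2-TZVP in eight of ten or more of these steps: allow for as much on a next step of the class. Held against this step: the sum, 9.4 kcal/mol, lies 0.2 kcal/mol from the barrier at ωB97M-V/def2-TZVP, 9.6 kcal/mol: inside the allowance.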